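`C[C:3](C#N)=[N+:7]=[N-:5].CS(=O)(=O)[C:1]#[N:6]`

Bonds to make: C3-C1 and N5-N6, read off `C[C:3](C#N)=[N+:7]=[N-:5].CS(=O)(=O)[C:1]#[N:6]>>CS(=O)(=O)[C:1]1=[N:6][N:5]=[N:7][C@:3]1(C)C#N`. As drawn, from left to right, this step is a 1,3-dipolar cycloaddition of a diazo compound to a nitrile.

On the left side stand two molecules. The diazo compound has C3 as its diazo carbon, carrying a methyl group and a cyano group and double-bonded to N7. N7 is the middle nitrogen, with the formal plus charge, and N5 is the terminal nitrogen, with the formal minus charge. The nitrile is methanesulfonyl cyanide: its carbon, C1, is bonded directly to the sulfur of the methylsulfonyl group and triple-bonded to N6.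

The right side is one neutral molecule, a five-membered ring of two carbons and three nitrogens, running C3, N7, N5, N6, C1 and back to C3. No drawn connection is gone entirely. C3-N7 drops to a single bond, and C1-N6 drops to a double bond. The formal charges on N7 and N5 are gone, and those two nitrogens are joined by a double bond in the ring. C3 now has four single bonds and is drawn as a stereocentre with one defined configuration.

Only the level of the energy changes: the geometries are those of B3LYP-D3(BJ)/def2-SVP; reaction energies are differences between the separate, relaxed molecules of the two sides; all energies are electronic energies in the gas phase. For this step the calculation gives a reaction energy of -14.0 kcal/mol at B3LYP-D3(BJ)/def2-SVP and of -16.2 kcal/mol at ωB97M-V/def2-TZVP; the shift is -2.2 kcal/mol. In this class, with 63 steps counted, the median shift is -2.8 kcal/mol, with eight of ten between -4.2 kcal/mol and -0.4 kcal/mol; among those counted, this step lies inside that span. For a further step of this class, the class's rule gives its reaction energy at ωB97M-V/def2-TZVP as the one at B3LYP-D3(BJ)/def2-SVP less 2.8 kcal/mol, allowing 2.4 kcal/mol (how far the span above reaches from its median); such a margin covers the move from one level to the other and says nothing of the error left at the second. Worked on this step, -14.0 kcal/mol less 2.8 kcal/mol makes -16.8 kcal/mol; the value computed at ωB97M-V/def2-TZVP is -16.2 kcal/mol, a gap of 0.6 kcal/mol, inside the margin.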